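Let's start with what you can read off the drawing of this step, `C[C:9](=O)[O:5][C:7]1(C)N[CH:4]1C>>C[C:9](=O)[CH:4](C)N[C:7](C)=[O:5]`: C7 is a ring carbon bearing a methyl group and O5, and O5 carries an acetyl group whose carbonyl carbon is C9, while C4, the neighbouring ring carbon, bears a methyl group and a hydrogen. A carbon-carbon bond forms, a carbon-carbon bond breaks, a carbon-oxygen bond breaks and a carbon-oxygen single bond becomes a double bond: this step and the other members of its class, steps that start from one molecule, taken from two public data sets and computed anew, share this pattern of bonds. The class takes in which changing bonds share an atom and leaves out all else in a structure; in size the members go up to 10 non-hydrogen atoms. What is the reactant? It is an aziridine: C7, C4 and a nitrogen bearing a hydrogen make up a three-membered ring, and C7 holds the acetate ester. Which bonds change? C7-C4 breaks, and the ring opens there. C9-O5 breaks, which takes the acetyl group off O5. C4-C9 forms, and the acetyl group is now bonded to C4. And what becomes of O5? C7-O5 rises to a double bond. At the saddle point C4, C7, O5 and C9 form a ring of four atoms. What do you get in the end? You get `C[C:7](=[O:5])N[CH:4](C)[C:9](C)=O`, an open chain with two new carbonyl functions: C7 is now the carbonyl carbon of an amide, and C9 is the carbonyl carbon of a ketone on C4. Barriers from the minimum at the reactant end of the path, in electronic energy, in the gas phase, on geometries optimised at B3LYP-D3(BJ)/def2-SVP. This step's barrier is 67.1 kcal/mol at M06-2X/def2-TZVP and 65.9 kcal/mol at ωB97M-V/def2-TZVP: it moves by -1.2 kcal/mol. The class's own record, 107 steps computed alike: a median move of -1.2 kcal/mol, eight of ten from -2.2 kcal/mol to 0.0 kcal/mol: this step lies inside that span. For a next step computed alike expect the barrier at ωB97M-V/def2-TZVP within 1.2 kcal/mol of its barrier at M06-2X/def2-TZVP plus the class's median: it held in eight of ten or more of these steps. Left as it stands, this step's 67.1 kcal/mol at M06-2X/def2-TZVP lies 1.2 kcal/mol from its barrier at ωB97M-V/def2-TZVP; the class's median added gives a sum of 65.9 kcal/mol, 0.0 kcal/mol away: within the allowance. The 107 steps counted include this step.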